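Let us begin at the reactant end of the path, with every bond still as it is drawn on the left of the board. Here is the whole reaction, with labels on the reacting atoms: `CS[C:9](=[S:8])[O:4][c:7]1ccccc1Cl>>CS[C:9]([S:8][c:7]1ccccc1Cl)=[O:4]`. We read the left side slowly. C9 is the hub of the group: it carries a sulfur with a methyl group on it, it is double-bonded to S8, and it is single-bonded to O4. O4 in turn is joined to C7, a carbon of a six-membered benzene ring, and that ring has a chlorine on the ring carbon next to C7. Now we read the right side. The same ring hangs from S8 through C7, S8 is single-bonded to C9, and O4 is double-bonded to C9. The methyl-bearing sulfur on C9 and the chlorine on the ring stay where they are. So one bond forms, C7-S8, and one breaks, C7-O4. In the drawing, O4-C9 rises to a double bond and C9-S8 drops to a single bond. The step drawn here, read from left to right, is a 1,3 shift of an aryl group from oxygen to sulfur in O-aryl thiono compounds.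

Our plan is to follow C7 from O4 to S8, point by point, and to ask where the top of the climb lies and how high it stands. Two conventions go on the board for that. The charges are IAO charges and the bond orders are of Wiberg's kind, in the IAO basis. The setting, unless another is named: electronic energy, B3LYP-D3(BJ)/def2-SVP, the gas phase, with a barrier measured from the minimum at the reactant end of the path.

We watch C7 and its two neighbours, O4 and S8, on the computed path: at 2% of the stretch of the path in which the bonds change, the electronic energy at B3LYP-D3(BJ)/def2-SVP in the gas phase is 16.4 kcal/mol above the minimum at the reactant end of the path, with C7-S8 at 2.60 Å (bond order 0.06), C7-O4 at 1.45 Å (0.91).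

Where does the transition state lie on the passage of C7 from O4 to S8? The transition state lies at 49% of the stretch of the path in which the bonds change. How far have C7-O4 and C7-S8 come, as a pair, at that transition state? Early or late is judged here by the bond orders: on average the two forming and breaking bonds have come 53% of their way at the transition state (early under 40%, late over 60%), which makes it central; the place on the way, in per cent of the stretch, is a second measure. Along the path the bonds change in one stage.

How high does the energy stand at that saddle point, with C7 bonded to both O4 and S8? The calculation finds a barrier that comes to 40.5 kcal/mol above the minimum at the reactant end of the path, in electronic energy at B3LYP-D3(BJ)/def2-SVP in the gas phase. Beside it stands a barrier that comes to 41.5 kcal/mol above the minimum at the reactant end of the path, in electronic energy at ωB97M-V/def2-TZVP//B3LYP-D3(BJ)/def2-SVP in the gas phase.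

Then we read C7-S8 and C7-O4 once more on the computed path: at 75% of the stretch of the path in which the bonds change, the electronic energy at B3LYP-D3(BJ)/def2-SVP in the gas phase is 30.2 kcal/mol above the minimum at the reactant end of the path, with C7-S8 at 2.13 Å (bond order 0.84), C7-O4 at 2.08 Å (0.13).

The path goes on beyond the point at 75% of that stretch: the energy there is still 43.1 kcal/mol above the minimum at the product end of the path. The calculation gives a -12.9 kcal/mol reaction energy between the minima at the two ends of the path, in electronic energy at B3LYP-D3(BJ)/def2-SVP in the gas phase.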